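`CC[C:6]#[N+:9][N-:2]C.c1coc([C:8]#[CH:3])n1`

How does the group on C6 change the barrier of this cycloaddition, and what changes along with it?

Start with what sits on the reacting atoms, using the ethyl member as drawn: `CC[C:6]#[N+:9][N-:2]C.c1coc([C:8]#[CH:3])n1>>CC[c:6]1[n:9][n:2](C)[c:8](-c2ncco2)[cH:3]1`. Here C6 carries the ethyl group and is triply bonded to N9, which bears the formal positive charge. N2 bears the formal negative charge and a methyl group. In the partner `[CH:3]#[C:8]c1ncco1`, C3 is the terminal alkyne carbon with its hydrogen, and C8 is the internal alkyne carbon, bonded to the oxazole ring. That partner and the methyl group on N2 are the same in all four members.

In every member two bonds form, C6-C3 and N2-C8. They close the five-membered ring of the product `CC[c:6]1[cH:3][c:8](-c2ncco2)[n:2](C)[n:9]1`, made of C6, N9, N2, C8 and C3.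

The group that varies sits directly on C6, a reacting atom, and N9 stands between C6 and N2. Besides the ethyl compound `CC[C:6]#[N+:9][N-:2]C`, the series holds `C[N-:2][N+:9]#[C:6]c1ccc(F)cc1` with a 4-fluorophenyl group, `C[N-:2][N+:9]#[C:6]C(C)(C)C` with a tert-butyl group and `C[N-:2][N+:9]#[C:6]c1ccc([N+](=O)[O-])cc1` with a 4-nitrophenyl group. The groups fall into two pairs. Ethyl and tert-butyl join C6 through a saturated carbon. The 4-fluorophenyl and 4-nitrophenyl groups join it through a benzene ring, with the fluorine or the nitro group on the ring carbon opposite the point of attachment.

The forecaster reasoned that the two alkyl groups would leave the dipole unconjugated and high in energy, and that such dipoles would react with low barriers. It reasoned that an aryl ring would conjugate with the dipole and lower the energy of the reactant, and that the transition state would have to pay part of this back. The aryl members should therefore come out higher. The forecaster thought that the nitro group would draw electron density from C6 and lower the occupied orbital engaging the alkyne, while the fluorine would perturb only weakly. The 4-nitrophenyl member should thus lie above the 4-fluorophenyl member. Ethyl and tert-butyl were expected to be electronically similar. The forecaster argued that the tert-butyl group would add a small penalty near the forming C6-C3 bond, which ethyl would avoid. The forecaster expected that the barriers would rise in the order ethyl, tert-butyl, 4-fluorophenyl, 4-nitrophenyl.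

Now the energies: energies are given in electronic energy at ωB97M-V/def2-TZVP//B3LYP-D3(BJ)/def2-SVP in the gas phase and a barrier is counted from the separated molecules, unless something else is named. Next come the barriers themselves. The blind forecast that the barriers would rise in the order the ethyl member, the tert-butyl member, the 4-fluorophenyl member and the 4-nitrophenyl member does not hold: in rising order of the barrier in electronic energy above the separated molecules at ωB97M-V/def2-TZVP//B3LYP-D3(BJ)/def2-SVP in the gas phase: the 4-nitrophenyl member, 3.8 kcal/mol, and the tert-butyl member, 4.0 kcal/mol, and the ethyl member, 4.6 kcal/mol, about the same; the 4-fluorophenyl member, 5.7 kcal/mol. The whole series spans a range of 1.9 kcal/mol between the lowest and the highest value of the barrier in electronic energy above the separated molecules at ωB97M-V/def2-TZVP//B3LYP-D3(BJ)/def2-SVP in the gas phase in the series.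

Which other quantity changes from member to member? Take the reaction energy. In rising order of the reaction energy in electronic energy between the separate, relaxed molecules of the two sides at ωB97M-V/def2-TZVP//B3LYP-D3(BJ)/def2-SVP in the gas phase: the 4-nitrophenyl member, -122.7 kcal/mol; the 4-fluorophenyl member, -119.6 kcal/mol, and the tert-butyl member, -118.8 kcal/mol, and the ethyl member, -118.6 kcal/mol, about the same.

For the next questions, one convention: the charges are IAO charges and the bond orders are of Wiberg's kind, in the IAO basis, at B3LYP-D3(BJ)/def2-SVP. How far have the two new bonds come at the transition state? The transition state is early in all four members. On average the two forming bonds stand at 13% of their change in bond order at the transition state of the ethyl member, and on average the two forming bonds stand at 14% of their change in bond order at the transition state of the 4-fluorophenyl member. On average the two forming bonds stand at 13% of their change in bond order at the transition state of the tert-butyl member, and on average the two forming bonds stand at 14% of their change in bond order at the transition state of the 4-nitrophenyl member.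

The distances give a second view of the same point. The optimised saddle points place the reacting atoms at 2.27 Å for C6-C3 and 2.66 Å for N2-C8 at the transition state of the ethyl member, beside 2.27 Å for C6-C3 and 2.65 Å for N2-C8 at the transition state of the 4-fluorophenyl member. At the other two saddle points the distances are 2.28 Å for C6-C3 and 2.63 Å for N2-C8 at the transition state of the tert-butyl member and 2.26 Å for C6-C3 and 2.63 Å for N2-C8 at the transition state of the 4-nitrophenyl member.

How evenly do the two bonds change? The calculation gives a synchronicity of 0.70 at the transition state of the ethyl member, beside a synchronicity of 0.69 at the transition state of the 4-fluorophenyl member. Next to these stand a synchronicity of 0.72 at the transition state of the tert-butyl member and a synchronicity of 0.71 at the transition state of the 4-nitrophenyl member.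

Then comes N2, with a charge of -0.21 e on N2 at the transition state of the ethyl member and a charge of -0.19 e on N2 at the transition state of the 4-fluorophenyl member. Beside these stand a charge of -0.21 e on N2 at the transition state of the tert-butyl member and a charge of -0.18 e on N2 at the transition state of the 4-nitrophenyl member.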